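In `C[C:3]#[N+:9][O-:1]` a methyl group sits on C3, which is triple-bonded to N9; N9 bears a formal positive charge and carries O1, which bears a formal negative charge. In `COB(OC)[C:5]#[CH:7]` the boron atom with its two methoxy groups sits on C5, one end of the triple bond, and C7, the other end, bears a hydrogen. The drawn product is `COB(OC)[c:5]1[o:1][n:9][c:3](C)[cH:7]1`. To reach it, C3-C7 forms and O1-C5 forms, and a ring of five atoms closes. The boron atom then stands on the ring carbon next to O1, and the methyl group on the ring carbon next to N9. The step drawn here, read from left to right, is a 1,3-dipolar cycloaddition of a nitrile oxide to an alkyne.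

How high is the barrier to this step? Does its value move with the kind of energy that is counted, and with the method applied to the same geometries? And where does the step lead? The level is ωB97M-V/def2-TZVP//B3LYP-D3(BJ)/def2-SVP in the gas phase, the energies are given in electronic energy and a barrier is counted from the separated molecules, unless something else is named. The calculation gives a barrier of 11.7 kcal/mol at ωB97M-V/def2-TZVP//B3LYP-D3(BJ)/def2-SVP in the gas phase, in electronic energy, above the separated molecules.

That figure counts the bare electronic energy. With the zero-point term included, the step has a barrier of 12.3 kcal/mol at ωB97M-V/def2-TZVP//B3LYP-D3(BJ)/def2-SVP in the gas phase, in electronic energy with zero-point energy, above the separated molecules. The next kind of energy is enthalpy, and there the saddle point stands at a barrier of 11.8 kcal/mol at ωB97M-V/def2-TZVP//B3LYP-D3(BJ)/def2-SVP in the gas phase, in enthalpy, above the separated molecules. The free energy of activation is the difference in Gibbs free energy between the transition state and the separated reactants at a given temperature and standard state. On this scale the step has a barrier of 23.8 kcal/mol at ωB97M-V/def2-TZVP//B3LYP-D3(BJ)/def2-SVP in the gas phase, in free energy (harmonic, 1 atm), above the separated molecules. The same question can also be put at the level of the geometries. Going from electronic energy to free energy (harmonic, 1 atm) at B3LYP-D3(BJ)/def2-SVP in the gas phase raises the barrier, counted from the separated molecules, by 12.1 kcal/mol. A different treatment of the low vibrational modes gives a barrier of 24.4 kcal/mol at ωB97M-V/def2-TZVP//B3LYP-D3(BJ)/def2-SVP in the gas phase, in free energy (low modes after Grimme, 1 atm), above the separated molecules. A change of standard state leads to a barrier of 21.9 kcal/mol at ωB97M-V/def2-TZVP//B3LYP-D3(BJ)/def2-SVP in the gas phase, in free energy (harmonic, 1 M), above the separated molecules and to a barrier of 22.5 kcal/mol at ωB97M-V/def2-TZVP//B3LYP-D3(BJ)/def2-SVP in the gas phase, in free energy (low modes after Grimme, 1 M), above the separated molecules.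

The structures can also stay as they are while the method changes. What does each method give for the same saddle point? With the saddle point and the minima on both sides kept as optimised at B3LYP-D3(BJ)/def2-SVP, the barrier in electronic energy above the separated molecules in the gas phase comes to 6.5 kcal/mol at B3LYP-D3(BJ)/def2-SVP, 11.2 kcal/mol at B3LYP/6-31G(d), 5.4 kcal/mol at B3LYP-D3(BJ)/6-31G(d), 10.5 kcal/mol at M06-2X/6-31G(d) and 11.7 kcal/mol at ωB97M-V/def2-TZVP. Against the geometry's own level, from B3LYP-D3(BJ)/def2-SVP to B3LYP/6-31G(d)//B3LYP-D3(BJ)/def2-SVP the barrier, counted from the separated molecules, rises by 4.7 kcal/mol; both barriers are in electronic energy in the gas phase. In a second comparison, from B3LYP-D3(BJ)/def2-SVP to B3LYP-D3(BJ)/6-31G(d)//B3LYP-D3(BJ)/def2-SVP the barrier, counted from the separated molecules, falls by 1.1 kcal/mol; both barriers are in electronic energy in the gas phase. In a third comparison, from B3LYP-D3(BJ)/def2-SVP to M06-2X/6-31G(d)//B3LYP-D3(BJ)/def2-SVP the barrier, counted from the separated molecules, rises by 4.0 kcal/mol; both barriers are in electronic energy in the gas phase.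

The path ends in the ring drawn above. The ring closure has a -69.4 kcal/mol reaction energy at B3LYP-D3(BJ)/def2-SVP in the gas phase, in electronic energy, between the minima at the two ends of the path. The step has a -73.4 kcal/mol reaction energy at ωB97M-V/def2-TZVP//B3LYP-D3(BJ)/def2-SVP in the gas phase, in electronic energy, between the minima at the two ends of the path.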